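`CC(=O)OC[C:2]1=[CH:3][C@H:5](C)[S:1](=O)(=O)[CH2:6]1>>CC(=O)OC[C:2](/[CH:3]=[CH:5]/C)=[CH2:6].O=[S:1]=O`

`C[C@@H:5]1[CH:3]=[C:2](c2cccc([N+](=O)[O-])c2)[CH2:6][S:1]1(=O)=O>>C/[CH:5]=[CH:3]/[C:2](c1cccc([N+](=O)[O-])c1)=[CH2:6].O=[S:1]=O`

One class holds both reactions shown: taken from left to right as drawn, either one is a cheletropic loss of sulfur dioxide from a 3-sulfolene to a diene.

The acetoxymethyl member and the 3-nitrophenyl member share one skeleton on the left-hand side: a five-membered ring of one sulfur atom and four carbon atoms, with two oxygen atoms on the sulfur and a methyl group on one of the two ring carbons bonded to it. In the labels of both reactions the ring closes through S1, C5, C3, C2 and C6, and C5 bears the methyl group. The left-hand side of each reaction is this one ring compound; the right-hand side holds two separate molecules, an open-chain diene and sulfur dioxide, the latter being S1 with its two oxygen atoms. Two bonds break, C5-S1 and C6-S1. C5-C3 rises to a double bond, C2-C6 rises to a double bond, and C3-C2 drops to a single bond. The four carbon atoms of the diene are, in sequence, C6, C2, C3 and C5.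

The one group that is changed stands on C2, an atom whose bonds change. In the acetoxymethyl member it is the acetoxymethyl group, bonded to C2 through its methylene carbon, with the ester function further off. In the 3-nitrophenyl member it is the 3-nitrophenyl group, bonded to C2 through a ring carbon, with the nitro group further off at the meta position of that ring. On the left-hand side C2 is a ring atom double-bonded to C3; on the right-hand side it is an inner carbon of the diene, double-bonded to C6, and the group stands on it there too.

What is compared throughout is the electronic reaction energy at B3LYP-D3(BJ)/def2-SVP; the structures of reactants and products were optimised once, in the gas phase, and both media use them; either member's reaction energy is a difference between the separate, relaxed molecules of the two sides: right-hand side less left-hand side; lower means further towards the negative; at 1.0 kcal/mol or less apart, two reaction energies are too close to call.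

The acetoxymethyl member has a reaction energy of 8.8 kcal/mol in the gas phase, the 3-nitrophenyl member one of 9.3 kcal/mol, 0.5 kcal/mol from each other: no lower member is named.

The acetoxymethyl member's reaction energy in a conductor-like polarizable continuum model of acetonitrile amounts to 12.1 kcal/mol, the 3-nitrophenyl member's to 13.5 kcal/mol; the difference comes to 1.4 kcal/mol, and the lower value belongs to the acetoxymethyl member.

Run the 3-nitrophenyl member's reaction forwards and the acetoxymethyl member's backwards, on paper: the energy of that exchange is the 3-nitrophenyl member's reaction energy less the acetoxymethyl member's.

The shifts from the gas phase to the conductor-like model of acetonitrile are +3.3 kcal/mol (the acetoxymethyl member) and +4.2 kcal/mol (the 3-nitrophenyl member); the difference reads +0.5 kcal/mol in the gas phase and +1.4 kcal/mol in the conductor-like model of acetonitrile and so changes by 0.9 kcal/mol.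

For this class the count runs over 365 pairs, which draw on 285 reactions: a pair's difference changes by a median of 0.5 kcal/mol, against 3.2 kcal/mol for a reaction energy alone, both as sizes; in eight pairs out of ten the change is 0.9 kcal/mol or less; a lower member is named in the gas phase in 269 pairs; in the conductor-like model of acetonitrile that member stays lower in 258, gives way in none, and the call is too close in 11; this pair was itself counted.

In the case of one more pair from this class, carry the difference in the gas phase over unchanged; eight times out of ten the difference in the conductor-like model of acetonitrile lies within 0.9 kcal/mol of that; the ranking is kept in 258 of 269 ranked pairs; the 0.5 kcal/mol of a difference compares with 3.2 kcal/mol for a reaction energy on its own: at least double; agreement between the two settings is counted; the accuracy of the continuum model is a separate matter.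

For this pair the rule is off by 0.9 kcal/mol, a miss within the 0.9 kcal/mol that covers eight pairs in ten; and a ranking is possible in the conductor-like model of acetonitrile (the acetoxymethyl member lower) but not in the gas phase.

How often such an estimate holds was counted on some computed cases of the class; for further cases it may hold less often.

The gas-phase reaction energies are better taken from ωB97M-V/def2-TZVP, which on the same geometries gives +17.7 kcal/mol for the acetoxymethyl member and +17.2 kcal/mol for the 3-nitrophenyl member. In acetonitrile, by the same solvent shifts as above, they become +21.0 kcal/mol for the acetoxymethyl member and +21.4 kcal/mol for the 3-nitrophenyl member, so there the two reaction energies are too close to rank.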